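`FC(F)(F)c1cccc(-c2cc[n:6][c:1]([N:7]=[N+:3]=[N-:5])c2)c1`

N6-N5 is the one bond that has to be made, and no bond has to be broken outright. The reactant is `[N-]=[N+]=Nc1cc(-c2cccc(C(F)(F)F)c2)ccn1`, with the reacting atoms labelled in `FC(F)(F)c1cccc(-c2cc[n:6][c:1]([N:7]=[N+:3]=[N-:5])c2)c1`. N6 is the nitrogen of its pyridine ring, and N5 is the terminal nitrogen of an azido group. C1 is the ring carbon bonded to N6, and it carries the azido group through N7. The azide chain runs from N7 through the central nitrogen N3 to N5; as drawn, N3 bears a formal positive charge and N5 a formal negative charge. The new bond joins the ring nitrogen to the outer end of the chain on the neighbouring carbon. As N6-N5 forms, C1-N7 gains double-bond character in the same step. N3-N5 stays in the chain and ends up as a bond of the new ring. The atoms N6, N5, N3, N7 and C1 make up that ring, a five-membered tetrazole, which shares C1 and N6 with the six-membered ring. The pyridine ring has one further substituent, a phenyl ring with a trifluoromethyl group at its meta position. This aryl group stands on a ring carbon that is separated from C1 by one unsubstituted ring carbon and from N6 by two. The product is `FC(F)(F)c1cccc(-c2ccn3nnnc3c2)c1`, labelled `FC(F)(F)c1cccc(-c2cc[n:6]3[n:5][n:3][n:7][c:1]3c2)c1`, an isomer of the reactant with no formal charges as drawn. All three nitrogens of the azido group remain in it, now in the tetrazole ring. The aryl group stays on the same carbon of the six-membered ring, and the trifluoromethyl group stays on the phenyl ring.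

A card of this reaction's class is counted over 57 reactions that we have computed ourselves, each with a path that joins its two ends; each is, as drawn, an azide-tetrazole ring closure; all of them start from a 2-azidopyridine with a group at position 4. Energies are electronic energies at ωB97M-V/def2-TZVP//B3LYP-D3(BJ)/def2-SVP in the gas phase; a barrier counts from the minimum at the reactant end of the path. From 19.7 kcal/mol to 20.4 kcal/mol run the middle eight tenths of the card's barriers; the median of all is 20.1 kcal/mol. With each member left out in turn, the median of the others misses its barrier by 0.2 kcal/mol on the mean and comes within two kcal/mol for 100% of them. This reaction's own estimate, made without it, is 20.1 kcal/mol. Calculated, the barrier is 20.2 kcal/mol. Against the card's middle eight tenths this barrier lies inside the span. The estimate is 0.1 kcal/mol too low; this miss is about as large as the card's mean error, 0.2 kcal/mol. At the saddle point, N6-N5 measures 1.97 Å to 1.99 Å in eight of ten of the card's reactions, 1.98 Å by the card's estimate and 1.98 Å in the calculation. As judged by how far its bonds have changed, the saddle point is early.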